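`[cH:11]1[cH:3][n:4][n:6][cH:2][n:9]1.C[C:8](C)=[CH:5]C=O`

Two bonds have to be made, C3-C8 and C2-C5, in the reaction `[cH:11]1[cH:3][n:4][n:6][cH:2][n:9]1.C[C:8](C)=[CH:5]C=O>>C[C:8]1(C)[C@@H:3]2[CH:11]=[N:9][C@@H:2]([N:6]=[N:4]2)[C@H:5]1C=O`. Neither partner loses an atom and no bond is broken outright: every other change is a change of bond order. The six-membered ring of the triazine `[cH:11]1[cH:3][n:4][n:6][cH:2][n:9]1` runs C11, C3, N4, N6, C2, N9 and closes back on C11. Its carbons C3 and C2 each bear a hydrogen and are separated by two atoms on either side: N4 and N6 on one path, C11 and N9 on the other. The unsaturated aldehyde `C[C:8](C)=[CH:5]C=O` has its carbon-carbon double bond between C8 and C5. C8 holds two methyl groups; C5 holds a hydrogen and the aldehyde group. The reaction as drawn pairs C8 with C3 and C5 with C2, so the two alkene carbons span the ring from one of its far carbons to the other. The product `C[C:8]1(C)[C@@H:3]2[CH:11]=[N:9][C@@H:2]([N:6]=[N:4]2)[C@H:5]1C=O` is bicyclic: C3 and C2 are its bridgeheads, linked by three bridges of two atoms each, N4-N6, C11-N9 and C8-C5. On the nitrogen bridge, C3-N4 and N6-C2 drop to single bonds and N4-N6 rises to a double bond. On the opposite side, C11-C3 and C2-N9 drop to single bonds and C11-N9 rises to a double bond. C8-C5 drops to a single bond. C3 now bears N4, C11, C8 and a hydrogen; C2 bears N6, N9, C5 and a hydrogen. C3, C2 and C5 are drawn as stereocentres. The aldehyde group and the methyl groups keep all their bonds. How high is the saddle point of this step? No structure was relaxed in a solvent: each number there rests on single points at the gas-phase geometries and is set against the gas phase; energies are electronic, at B3LYP-D3(BJ)/def2-SVP, the barrier counted from the complex of the two partners; 0.5 kcal/mol or less counts as about the same. The calculation gives the addition across C3 and C2 a barrier of 26.4 kcal/mol in the gas phase. For acetonitrile, the conductor-like model lowers the barrier by 0.2 kcal/mol; SMD raises it by 0.3 kcal/mol: both count as about the same as in the gas phase. For toluene, the conductor-like model lowers the barrier by 0.2 kcal/mol; SMD raises it by 1.0 kcal/mol: the first counts as about the same as in the gas phase. Between the two solvents in the conductor-like model the barrier differs by 0.0 kcal/mol, which counts as about the same. The charges are IAO charges. The labelled atoms are, as drawn, the six ring atoms C11, C3, N4, N6, C2 and N9 and the two alkene carbons C8 and C5, and at them C3-C8 and C2-C5 form and the ring bonds and C8-C5 change their order. The labelled atoms bear about as much charge, whatever its sign, at the transition state as at the reactant end of the path. Of every 100 steps computed alike whose labelled atoms bear about as much charge, signs aside, at the transition state, acetonitrile in the conductor-like model lowers the barrier in 54, leaves it about the same in 33 and raises it in 13: this step is one of the 33 with about the same barrier; in SMD acetonitrile leaves this step's barrier about the same.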